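Bonds to make and break in `COC(=O)[C:9]1=[CH:7][C@H:1]2C[C@](C)(Br)[C@@H:4]1[O:3][C:5]2=O>>COC(=O)[C:9]1=[CH:4][C@@](C)(Br)C[CH:1]=[CH:7]1.O=[C:5]=[O:3]`: C1-C5 and C4-O3 break, and no two atoms that were apart get joined. Note to self on the reactant: it is one molecule built on a carbon ring of six atoms, running C1, C7, C9, C4, the quaternary carbon with its methyl and bromine, then a methylene back to C1. C1 and C4 are also joined through a short link: C4 carries O3, O3 carries C5, and C5 is a carbonyl carbon with its own doubly bonded oxygen, attached to C1. Neighbours of the reacting atoms, as drawn: C1 has one hydrogen and sits next to the methylene; C4 has one hydrogen and sits next to the carbon with methyl and bromine. C7 has one hydrogen, C9 carries the methyl ester group, and these two share the ring's double bond. In the products, O3-C5 rises to a double bond and the link leaves as carbon dioxide. In the carbon ring, C1-C7 rises to a double bond, C9-C4 rises to a double bond, and C7-C9 drops to a single bond, giving a six-membered ring with two double bonds.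

Of this reaction's class 30 reactions are computed by us and summarised on a card (the numbers of one class's reactions, counted together); each is, as drawn, a retro-Diels-Alder loss of carbon dioxide from the bicyclic adduct of a 2-pyrone and an alkene; these reactions all start from the adduct of 2-pyrone or methyl 2-pyrone-5-carboxylate and a 1,1-disubstituted alkene. The setting: electronic energy, ωB97M-V/def2-TZVP//B3LYP-D3(BJ)/def2-SVP, the gas phase; a barrier is measured from the minimum at the reactant end of the path. The card's barriers: median 38.0 kcal/mol; eight in ten from 35.9 kcal/mol to 39.7 kcal/mol. As an estimate for a member left out, the median of the others has a mean absolute error of 1.2 kcal/mol; for 80% of the members it lies within two kcal/mol. Left out in its turn, this reaction is given 37.9 kcal/mol. The barrier that the calculation finds for this reaction is 40.3 kcal/mol. Of the card's barriers eight in ten fill a range, and this one lies over its upper end. By 2.4 kcal/mol the estimate is too low: a miss larger than the card's mean error, 1.2 kcal/mol. At the saddle point, for C1-C5 eight of ten of the card's reactions have 1.77 Å to 1.84 Å, the card estimates 1.81 Å, and the calculation gives 1.86 Å; for C4-O3 eight of ten of the card's reactions have 2.11 Å to 2.23 Å, the card estimates 2.16 Å, and the calculation gives 2.09 Å.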